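Question: in the reaction `CC(C)(c1cccc(C#N)c1)[CH:5]=[O+:6][BH3-:3]>>CC(C)(c1cccc(C#N)c1)[CH2:5][O:6][BH2:3]`, which bonds change between the named atoms, and what is the barrier of this step? C5 carries one hydrogen, is doubly bonded to O6, and has as its remaining neighbour a quaternary carbon that bears two methyl groups and a benzene ring. That ring has six carbons and holds a cyano group meta to the quaternary carbon. O6 carries a formal positive charge and is bonded to B3, which carries a formal negative charge and three hydrogens, H3 among them. The two formal charges cancel, and the reactant is neutral overall. As drawn, from left to right, this step is a hydride shift from boron to carbon in the Lewis adduct of a borane and a carbonyl compound.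

The atoms that exchange H3 are B3 and C5. These two atoms are joined through O6 alone, so O6 is the common neighbour of the atom that gives up H3 and the atom that receives it. The B3-H3 bond breaks and the H3-C5 bond forms. The C5-O6 bond drops to a single bond. The quaternary carbon, its two methyl groups, the ring and the cyano group keep the connections they have in the reactant. In the product `CC(C)(c1cccc(C#N)c1)[CH2:5][O:6][BH2:3]`, the new bond is H3-C5, and C5 now bears two hydrogens. O6 bears two single bonds, one to C5 and one to B3, and its formal charge is gone. B3 has four bonds in the reactant and three in the product, and it now bears two hydrogens and O6.

Counted from the reactant at its lowest located minimum: electronic energies, gas phase, geometries from B3LYP-D3(BJ)/def2-SVP throughout. From B3LYP-D3(BJ)/def2-SVP to ωB97M-V/def2-TZVP this step's barrier goes from 14.9 kcal/mol to 13.3 kcal/mol: by -1.6 kcal/mol. Among the 30 steps of its class computed alike the median move is -1.6 kcal/mol; between -2.8 kcal/mol and -0.9 kcal/mol lie eight of ten: this step lies inside that span. A next step of this class computed alike: its barrier at B3LYP-D3(BJ)/def2-SVP plus the class's median, give or take 1.2 kcal/mol, is what to expect at ωB97M-V/def2-TZVP: it held in eight of ten or more of these steps. For this step the sum is 13.3 kcal/mol and the barrier at ωB97M-V/def2-TZVP 13.3 kcal/mol: 0.0 kcal/mol apart, within the allowance.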